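`C/[N:9]=[CH:6]/[O:1][C:8](=O)CC#N`

The question is what becomes of N9-C8 and O1-C8 in `C/[N:9]=[CH:6]/[O:1][C:8](=O)CC#N>>C[N:9]([CH:6]=[O:1])[C:8](=O)CC#N`. The step drawn here, read from left to right, is a Mumm rearrangement. The bond N9-C8 forms and the bond O1-C8 breaks, and C8 passes from O1 to N9. On the left stands an open chain: N9 carries a methyl group and is doubly bonded to C6, C6 carries one hydrogen and is singly bonded to O1, and O1 is singly bonded to the carbonyl carbon C8. C8 carries its carbonyl oxygen and a methylene group, and that methylene group bears the cyano group. On the right stands an imide: N9 is bonded to three carbons, namely the methyl carbon, C6 and C8. C6-O1 rises to a double bond and C6-N9 drops to a single bond. C6, with its one hydrogen, is a formyl carbon on the right, and C8 is the carbonyl carbon of the cyanoacetyl group on N9. The energies are electronic, in the gas phase; a reaction energy is the difference between the reactant and the product, each at its lowest located minimum; one set of geometries, optimised at B3LYP-D3(BJ)/def2-SVP, serves both levels. This step's reaction energy is -20.2 kcal/mol at B3LYP-D3(BJ)/def2-SVP and -19.3 kcal/mol at B3LYP-D3(BJ)/def2-TZVP; the shift is +0.9 kcal/mol. For this class (147 counted steps), shifts run from +1.2 kcal/mol to +2.8 kcal/mol in eight cases of ten, with a median of +2.1 kcal/mol; this step is among those counted and lies under that span. With a further step of this class in hand, the class's rule gives that step's reaction energy at B3LYP-D3(BJ)/def2-TZVP as the one at B3LYP-D3(BJ)/def2-SVP plus 2.1 kcal/mol, usually to within 0.9 kcal/mol, as far as that span reaches from the median; it is the shift's spread that the margin measures: how near either level comes to the true value is another matter. For this step the rule yields -20.2 kcal/mol plus 2.1 kcal/mol, that is -18.1 kcal/mol; the calculation at B3LYP-D3(BJ)/def2-TZVP has -19.3 kcal/mol, 1.2 kcal/mol away, outside the margin.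

How often such an estimate holds was counted on some computed cases of the class; for further cases it may hold less often.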